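`O[CH:3]=[CH2:6].[H]/N=[C:1](/N)[CH:7]=O`

Two molecules meet here, `O[CH:3]=[CH2:6]` and `[H]/N=C(/N)[CH:7]=O`. The enol carries its hydroxyl group on C3, and C6 is the unsubstituted methylene end of the double bond. In the partner, the aldehyde carbon C7 bears the carbonyl oxygen and the hydrogen H7, and it is bonded to the amidine carbon, called C1 in the labelling of channel 1, which holds an imine nitrogen and an amino group.

The fork is read from the two products. In channel 2, `O[CH:3]=[CH2:6].[H]/N=C(/N)[CH:7]=O>>[H]/N=C(/N)[C:7](=O)[CH2:6][CH2:3]O`, C6-C7 forms, C3-H7 forms and C7-H7 breaks, giving a ketone with a hydroxyethyl chain. In channel 1, `O[CH:3]=[CH2:6].[H]/N=[C:1](/N)[CH:7]=O>>[H]/N=[C:1](/N)[CH:3](O)[CH2:6][CH:7]=O`, C6-C7 forms again, C3-C1 forms and C1-C7 breaks, so the amidine group stands on the hydroxyl-bearing carbon and the aldehyde group is kept. In both, C3-C6 drops to a single bond, and the reacting atoms form a ring of four atoms at the transition state. What differs is the group handed from C7 to C3: a hydrogen in one case, the amidine carbon in the other.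

The forecaster reasoned that the shared bond between C6 and C7 could not separate the channels. It thought that a hydrogen, being small, would shift with little geometric penalty, and, mistakenly, that the aldehyde bond to hydrogen should be weak compared with a carbon-carbon single bond, when in fact it is about as strong as a typical one, or stronger. A migrating carbon fragment was expected to loosen one bond and form another through poor overlap. The forecaster expected that channel 2 would have the clearly lower barrier.

On the conventions: barriers are counted from the separate reactants, each as the data set optimised it on its own; unless something else is named they are given in electronic energy, in the gas phase, at B3LYP-D3/TZVP. The energies are the RGD1 data set's own, at B3LYP-D3/TZVP; the set assigned each saddle point to its reaction with a trained classifier and reports no path followed from any of them at a DFT level; bond orders and charges are ours, at B3LYP-D3(BJ)/def2-SVP on the data set's geometries. The two barriers: the blind forecast that channel 2 would have the lower barrier does not hold: the barrier in electronic energy at B3LYP-D3/TZVP in the gas phase (above the separate reactants, each as the data set optimised it on its own) on channel 1, 44.9 kcal/mol, and that on channel 2, 45.6 kcal/mol, are about the same.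

The geometries come next. The saddle point of the hydrogen transfer shows 1.78 Å for C3-H7 and 1.63 Å for C6-C7 and 1.23 Å for C7-H7 at the transition state of channel 2. That of the carbon transfer shows 2.33 Å for C3-C1 and 1.62 Å for C6-C7 and 1.91 Å for C1-C7 at the transition state of channel 1. Set side by side, the two channels are about the same in the C6-C7 distance and the share of its change in bond order that C6-C7 has made, all at the transition state. For what follows, the bond orders are of Wiberg's kind, in the IAO basis, at B3LYP-D3(BJ)/def2-SVP on the data set's geometries. In the hydrogen transfer, C3-H7 has made 20% of its change in bond order at the transition state of channel 2, and C7-H7 has made 28% of its change in bond order. Against the shared bond there, C6-C7 is further along than C3-H7 at the transition state of channel 2, and at the transition state of channel 2, C6-C7 is further along than C7-H7. In the carbon transfer, C3-C1 has made 21% of its change in bond order at the transition state of channel 1, and C1-C7 has made 46% of its change in bond order. Here too the shared bond is the reference: at the transition state of channel 1, C3-C1 is less advanced than C6-C7, and C6-C7 is further along than C1-C7 at the transition state of channel 1. On position, the transition state is central in both channels.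

The product sides differ as well: the reaction energy in electronic energy at B3LYP-D3/TZVP in the gas phase (between the molecules of the two sides, each as the data set optimised it on its own) on channel 1, -24.8 kcal/mol, is higher than that on channel 2, -27.4 kcal/mol.

As to the gap, the barrier in electronic energy at B3LYP-D3/TZVP in the gas phase (above the separate reactants, each as the data set optimised it on its own) of channel 2 and that of channel 1 lie 0.7 kcal/mol apart, which counts as about the same. In the calculation, channel 1 and channel 2 lie too close to name a winner.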